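`FC(F)(F)c1ccc([N:7]=[N+:9]=[N-:1])cc1.FC(F)(F)OC[C:3]#[CH:8]>>FC(F)(F)OC[c:3]1[n:1][n:9][n:7](-c2ccc(C(F)(F)F)cc2)[cH:8]1`

`FC(F)(F)c1ccc([N:7]=[N+:9]=[N-:1])cc1.FC(F)C[C:3]#[CH:8]>>FC(F)C[c:3]1[n:1][n:9][n:7](-c2ccc(C(F)(F)F)cc2)[cH:8]1`

The pair shown is made of two reactions of a single class: each time, from left to right as drawn, a 1,3-dipolar cycloaddition of an azide to an alkyne.

One group separates the two drawings: the trifluoromethoxy member has a trifluoromethoxy group where the difluoromethyl member has a difluoromethyl group. On the left-hand side of each reaction stand two molecules. One is common to both members, an azide whose chain of three nitrogens, N7, N9 and N1, is bonded to a benzene ring through N7; that ring carries a trifluoromethyl group para to N7. The other is a terminal alkyne: C8 bears the hydrogen, and C3 bears a methylene carbon. On the right-hand side stands one molecule, with a five-membered ring of N7, N9, N1, C3 and C8. Two bonds are new there, N7-C8 and N1-C3, and they are the same two in both members. Every pair of atoms joined on the left-hand side stays joined on the right-hand side, so no bond is gone. C8-C3, a triple bond on the left-hand side, stands as a ring bond on the right-hand side. The changed group is bonded to the methylene carbon, and that carbon is bonded to C3, on both sides of each reaction. In the trifluoromethoxy member the oxygen of the group makes that link; in the difluoromethyl member the carbon of the group makes it. The group therefore stands not on one of the atoms that gain bonds, but on a neighbour of one.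

Lower means further towards the negative; at 1.0 kcal/mol or less apart, two reaction energies are too close to call; the reaction energies compared are electronic ones, for the gas phase; reactants and products keep the structures optimised at B3LYP-D3(BJ)/def2-SVP, at whichever level their energy is computed; right-hand side less left-hand side, taken between the separate, relaxed molecules of the two sides: that is either member's reaction energy.

The reaction energies at B3LYP-D3(BJ)/def2-SVP are -73.6 kcal/mol (the trifluoromethoxy member) and -72.7 kcal/mol (the difluoromethyl member); the two differ by 0.9 kcal/mol: too close to call.

Taken at B3LYP-D3(BJ)/def2-TZVP, the reaction energy is -65.8 kcal/mol in the trifluoromethoxy member's case and -64.7 kcal/mol in the difluoromethyl member's; the trifluoromethoxy member's reaction energy is the lower of the two, by 1.1 kcal/mol.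

The difference, the difluoromethyl member's reaction energy less the trifluoromethoxy member's, is itself a reaction energy: that of a formal exchange, the difluoromethyl member's reaction run forwards and the trifluoromethoxy member's run backwards.

Between B3LYP-D3(BJ)/def2-SVP and B3LYP-D3(BJ)/def2-TZVP the shifts in reaction energy are +7.8 kcal/mol for the trifluoromethoxy member, +8.0 kcal/mol for the difluoromethyl member; the difference reads +0.9 kcal/mol at B3LYP-D3(BJ)/def2-SVP and +1.1 kcal/mol at B3LYP-D3(BJ)/def2-TZVP and so changes by 0.2 kcal/mol.

In this class, where 697 pairs of 504 reactions are counted, by size, reaction energies shift by 8.3 kcal/mol in the median and differences change by 0.5 kcal/mol; eight in ten differences change by no more than 0.9 kcal/mol; a lower member is named at B3LYP-D3(BJ)/def2-SVP in 438 pairs; at B3LYP-D3(BJ)/def2-TZVP that member stays lower in 390, gives way in none, and the call is too close in 48; this pair is one of the pairs counted for the class.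

If a further pair from the class is to be judged, estimate the difference at B3LYP-D3(BJ)/def2-TZVP by the one at B3LYP-D3(BJ)/def2-SVP; eight times out of ten the two lie within 0.9 kcal/mol; the ranking is kept in 390 of 438 ranked pairs; single reaction energies are shifted at least twice as much, 8.3 kcal/mol against 0.5 kcal/mol in the median; the accuracy of either level is not what these counts test.

The rule, applied to this pair, misses by 0.2 kcal/mol, within the 0.9 kcal/mol allowed; at B3LYP-D3(BJ)/def2-SVP no lower member can be named, while at B3LYP-D3(BJ)/def2-TZVP the trifluoromethoxy member lies lower.

How often such an estimate holds was counted on some computed cases of the class; for further cases it may hold less often.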